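`C[SiH:3](C)[O:4]/[CH:8]=[CH:6]\[C:2](c1ccccc1)=[O:7]`

Bonds to make and break: O7-Si3 has to form and O4-Si3 has to break in `C[SiH:3](C)[O:4]/[CH:8]=[CH:6]\[C:2](c1ccccc1)=[O:7]>>C[SiH:3](C)[O:7]/[C:2](c1ccccc1)=[CH:6]\[CH:8]=[O:4]`. As drawn, from left to right, this step is a 1,5-shift of a silyl group between the two oxygens of a silyl enol ether of a 1,3-dicarbonyl compound.

Notes on the reactant, `C[SiH:3](C)[O:4]/[CH:8]=[CH:6]\[C:2](=[O:7])c1ccccc1`, from the silicon end. Si3 carries two methyl groups and one hydrogen, and its fourth bond goes to O4. O4 is the enol ether oxygen and is joined to C8. C8 bears one hydrogen and a double bond to C6. C6 also bears one hydrogen, plus a single bond to C2. C2 is a ketone carbon: it has the phenyl group and a double bond to O7, and O7 has no other partner. Across the C6-C8 double bond, O4 and C2 stand cis as drawn. The atoms O4, C8, C6, C2 and O7 make an open chain of five, with silicon on O4 at one end and O7 free at the other.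

Beyond the two silicon bonds, four bonds of that chain change. C6-C8 drops to a single bond and C2-C6 rises to a double bond. O7-C2 drops to a single bond and C8-O4 rises to a double bond. The two methyl groups and the hydrogen stay on Si3, and the phenyl group stays on C2.

New in the product, `C[SiH:3](C)[O:7]/[C:2](=[CH:6]\[CH:8]=[O:4])c1ccccc1`: O7 is now the enol ether oxygen, bonded to silicon, and O4 is the oxygen of an aldehyde at C8. Across the new C2-C6 double bond, O7 and C8 stand cis as drawn.

Counted from the reactant at its lowest located minimum: electronic energies, gas phase, geometries from B3LYP-D3(BJ)/def2-SVP throughout. -1.2 kcal/mol: by so much this step's barrier moves from M06-2X/def2-TZVP, 8.5 kcal/mol, to ωB97M-V/def2-TZVP, 7.3 kcal/mol. That move has a median of -1.3 kcal/mol in its class (96 steps computed alike) and runs from -1.8 kcal/mol to -0.6 kcal/mol in eight of ten: this step lies inside that span. Add the class's median to a barrier at M06-2X/def2-TZVP: in eight of ten or more of these steps the sum lay within 0.7 kcal/mol of the barrier at ωB97M-V/def2-TZVP; on a next step of the class allow for as much. For this step the sum is 7.2 kcal/mol and the barrier at ωB97M-V/def2-TZVP 7.3 kcal/mol: 0.1 kcal/mol apart, within the allowance; without the median added the miss is 1.2 kcal/mol; this step is itself among the 96 steps counted.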